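What could be seen beforehand, and what could not? The forecaster had the two drawn molecules, `CC(=O)[C:8]#[N+:3][O-:7]` and `[CH2:9]=[CH:4]CC#N`, the product `CC(=O)[C:8]1=[N:3][O:7][CH2:9][C@H:4]1CC#N`, and the list of bonds that change. It had no geometry, no energy and no bond order. To fix the names, partner A is `CC(=O)[C:8]#[N+:3][O-:7]`, which bears N3, O7 and C8, and partner B is `[CH2:9]=[CH:4]CC#N`, which bears C4 and C9. As drawn, C8-C4 forms and O7-C9 forms, and the product holds a ring of five atoms that carries the acetyl group on C8 and the cyanomethyl group on C4.

From this the forecaster reasoned toward four things. It thought that the acetyl group on C8 would make partner A the accepting side, and that the filled alkene orbital of partner B would be the one that gives. The forecaster judged that the pairing of C8 with the inner alkene carbon would not use the stronger orbital match, so it expected this path to cost something extra. It expected the bond to the inner carbon to be the longer of the two forming bonds, and the bond from oxygen to the end carbon to be the shorter. For the barrier, the forecaster argued that additions of this kind should be cheap, that the acyl group should make this one cheaper still, and that the pairing and the counting from the complex should give some of that back. Both forming bonds should still be long at the saddle point, and the forecaster inferred that the transition state would be early, since it pictured the ring closure as one that releases energy.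

What has to be known first is the geometry of the saddle point. There the reacting atoms form a ring of five atoms, and the path has a single stage. The optimised structure has a C8-C4 distance of 2.21 Å at the transition state, against a C8-C4 distance of 1.51 Å at the product end of the path. On this carbon-carbon distance, the blind forecast of 2.30 Å for C8-C4 at the transition state was 0.09 Å too long, which counts as a hit. How close has the oxygen come to its carbon? The same structure shows an O7-C9 distance of 2.42 Å, and the ring ends with an O7-C9 distance of 1.45 Å at the product end of the path. The blind forecast of 2.20 Å for O7-C9 at the transition state was 0.22 Å too short. The guess that C8-C4 would be the longer forming bond and O7-C9 the shorter did not hold.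

Lengths alone do not tell how far the bonding has changed, and that calls for bond orders; the charges are IAO charges and the bond orders are of Wiberg's kind, in the IAO basis, at B3LYP-D3(BJ)/def2-SVP. In these terms C8-C4 has made 28% of its change in bond order at the transition state, and O7-C9 has made 21% of its change in bond order. Across the pair, the two forming bonds have made 25% of their change in bond order on average. As to where the saddle point lies on the path, the blind forecast that the transition state would be early holds: the transition state is early.

Which way does charge pass between the partners? The orbital energies say that the gap from the HOMO of partner A to the LUMO of partner B at B3LYP-D3(BJ)/def2-SVP, 7.4 eV, is larger than the gap from the HOMO of partner B to the LUMO of partner A at B3LYP-D3(BJ)/def2-SVP, 5.4 eV, and at the saddle point partner A has taken up 0.05 e of charge at the transition state.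

Now the energies, and a convention must come before any of them: what follows is electronic energy at M06-2X/def2-TZVP on geometries from B3LYP-D3(BJ)/def2-SVP in the gas phase wherever nothing else is named, with each barrier counted from the complex of the two partners. What does it cost to bring each partner into shape? Here the electronic distortion energy of partner B at B3LYP-D3(BJ)/def2-SVP in the gas phase, 4.6 kcal/mol, is smaller than that of partner A, 17.4 kcal/mol. Against that cost stands an electronic interaction energy of -16.8 kcal/mol between the two distorted partners at the transition state at B3LYP-D3(BJ)/def2-SVP in the gas phase. How much energy does the ring closure release? The calculation finds a reaction energy in electronic energy between the minima at the two ends of the path at M06-2X/def2-TZVP//B3LYP-D3(BJ)/def2-SVP in the gas phase that comes to -43.0 kcal/mol. How much does the height of the barrier depend on the functional? One answer is a barrier in electronic energy above the complex of the two partners at ωB97M-V/def2-TZVP//B3LYP-D3(BJ)/def2-SVP in the gas phase that comes to 17.7 kcal/mol. Beside it stands a barrier in electronic energy above the complex of the two partners at M06-2X/def2-TZVP//B3LYP-D3(BJ)/def2-SVP in the gas phase that comes to 20.1 kcal/mol. Regarding that height, the blind forecast of 16.0 kcal/mol for the barrier in electronic energy above the complex of the two partners at M06-2X/def2-TZVP//B3LYP-D3(BJ)/def2-SVP in the gas phase was 4.1 kcal/mol too low.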